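What happens, bond by bond, when this ring compound gives up its nitro group?

Good question, and we can take it slowly. Start at the reactant end of the path, with every bond still as drawn, and write the whole step down: `O=C[C@:3]1([N+:4](=[O:9])[O-:6])CCCCC[CH2:7]1>>O=C[C:3]1=[CH:7]CCCCC1.[N:4](=[O:9])[OH:6]`. As drawn, from left to right, this step is a five-centre loss of nitrous acid from a nitroalkane.

Read the left side with care. The ring has seven members. C3 is a ring carbon that carries two groups, a carbonyl group and the nitro group, whose nitrogen N4 holds O6 and O9. N4 has a formal positive charge and O6 a formal negative one. Beside C3 in the ring stands C7, and C7 carries H7. Now the right side, where there are two molecules. In one, the ring is kept and C7-C3 rises to a double bond. The other is nitrous acid, in which the former H7 stands on O6. So three bonds are drawn to change: H7-O6 forms, while H7-C7 and C3-N4 break.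

Two conventions will help us on the walk along the path. For the numbers ahead, unless something else is named, an energy here is an electronic energy at B3LYP-D3(BJ)/def2-SVP in the gas phase and a barrier is counted from the minimum at the reactant end of the path. Also, the bond orders are of Wiberg's kind, in the IAO basis.

Take C3-N4, the bond from the ring to the nitrogen, and the two bonds to H7. At 26% of the stretch of the path in which the bonds change, the electronic energy at B3LYP-D3(BJ)/def2-SVP in the gas phase is 16.3 kcal/mol above the minimum at the reactant end of the path, with H7-O6 at 2.06 Å (bond order 0.03), H7-C7 at 1.10 Å (0.90), C3-N4 at 1.93 Å (0.57).

Where does the transition state lie? 81% of the stretch of the path in which the bonds change lies before the transition state. How far have the three bonds come there? At the transition state the three forming and breaking bonds stand, on average, at 61% of their change in bond order; under 40% counts as early and over 60% as late, so it is late; the per cent of the stretch measures something else, the place on the way. What do the atoms around H7 look like at that saddle point? At 81% of the stretch of the path in which the bonds change, the electronic energy at B3LYP-D3(BJ)/def2-SVP in the gas phase is 38.6 kcal/mol above the minimum at the reactant end of the path, with H7-O6 at 1.31 Å (bond order 0.39), H7-C7 at 1.33 Å (0.43), C3-N4 at 2.33 Å (0.16). How high is the climb to it? The path's own figure is a barrier that comes to 38.6 kcal/mol in electronic energy above the minimum at the reactant end of the path at B3LYP-D3(BJ)/def2-SVP in the gas phase. Beside it stands a barrier that comes to 43.5 kcal/mol in electronic energy above the minimum at the reactant end of the path at ωB97M-V/def2-TZVP//B3LYP-D3(BJ)/def2-SVP in the gas phase.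

Do H7-C7 and H7-O6 change together, or one after the other? Along the path H7-C7 and H7-O6 change together. How does C3-N4 stand beside them at the transition state? At the transition state, C3-N4 is further along than H7-O6. Against the other bond to H7, C3-N4 is further along than H7-C7 at the transition state. At what point of the stretch is each bond half changed? C3-N4 is half changed at 50% of the stretch of the path in which the bonds change; H7-C7 is half changed at 80% of that stretch; H7-O6 is half changed at 81% of that stretch. The path has a single stage.

Now return to H7 and O6, with C3-N4 still in view. At 98% of the stretch of the path in which the bonds change, the electronic energy at B3LYP-D3(BJ)/def2-SVP in the gas phase is 26.3 kcal/mol above the minimum at the reactant end of the path, with H7-O6 at 0.99 Å (bond order 0.75), H7-C7 at 1.79 Å (0.08), C3-N4 at 2.39 Å (0.04). From the point at 98% of that stretch the energy has 13.6 kcal/mol yet to fall to the minimum at the product end of the path. The calculation gives a 12.7 kcal/mol reaction energy in electronic energy between the minima at the two ends of the path at B3LYP-D3(BJ)/def2-SVP in the gas phase.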